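`CO[c:5]1[cH:4][cH:7]o[cH:2]1.COC[CH:8]=[O:6]`

Take the two drawings and look at what sits on the reacting atoms. The ring partner is the same in both reactions, `CO[c:5]1[cH:4][cH:7]o[cH:2]1`: C5 carries a methoxy group, and C2 and C7 are the ring carbons beside the ring oxygen, each bearing a hydrogen. The other partner is an aldehyde with C8 double-bonded to O6, and here the two reactions part: `COC[CH:8]=[O:6]` in the methoxymethyl member, `C[CH:8]=[O:6]` in the methyl member. Where does the varied group stand? On C8 itself, an atom that gains a bond. C7-C8 forms and C2-O6 forms, and the reacting atoms make a ring of six atoms at the exo transition state. In the product as drawn, C4-C5 rises to a double bond and C8-O6 drops to a single bond.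

What would you expect from the structures alone? The forecaster reasoned that the barrier should answer to how electrophilic C8 is. To the forecaster a methyl group would leave the aldehyde rather unreactive. The forecaster argued that the ether oxygen of the methoxymethyl group would withdraw density inductively and make C8 more positive. The forecaster expected the methoxymethyl member to have the lower barrier. The forecaster assumed that the pull through one carbon would be attenuated and would limit the gap.

What follows is electronic energy at ωB97M-V/def2-TZVP on geometries from B3LYP-D3(BJ)/def2-SVP in the gas phase wherever nothing else is named, with each barrier counted from the separated molecules. On the direction between the two members, the blind forecast that the methoxymethyl member would have the lower barrier holds: the barrier in electronic energy above the separated molecules at ωB97M-V/def2-TZVP//B3LYP-D3(BJ)/def2-SVP in the gas phase for the methoxymethyl member, 23.0 kcal/mol, is lower than that for the methyl member, 26.3 kcal/mol. The blind forecast of 1.5 kcal/mol for the gap by which the methoxymethyl member would lie below the other, both barriers taken in electronic energy above the separated molecules at ωB97M-V/def2-TZVP//B3LYP-D3(BJ)/def2-SVP in the gas phase, came out 1.8 kcal/mol too small, which counts as a hit. In the calculation, across the one change on C8, the barrier in electronic energy above the separated molecules at ωB97M-V/def2-TZVP//B3LYP-D3(BJ)/def2-SVP in the gas phase of the methoxymethyl member lies 3.3 kcal/mol below that of the methyl member.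

What do you find at the two transition states? By bond order is meant the Wiberg bond order in the IAO basis, at B3LYP-D3(BJ)/def2-SVP. The group stands on C8. The bond to ask about is C7-C8, then C2-O6. The two members are about the same in the C7-C8 distance, the C2-O6 distance, the share of its change in bond order that C7-C8 has made and the share of its change in bond order that C2-O6 has made, all at the transition state. Inside the methoxymethyl member, C7-C8 is further along than C2-O6 at the transition state of the methoxymethyl member. And where on the path does each saddle point stand? The transition state is central in both members.

Where does the step end in the calculation? The reaction energy in electronic energy between the separate, relaxed molecules of the two sides at ωB97M-V/def2-TZVP//B3LYP-D3(BJ)/def2-SVP in the gas phase for the methyl member, -3.6 kcal/mol, is higher than that for the methoxymethyl member, -7.1 kcal/mol. Finally the calculation compares the two barriers once more, and the barrier in electronic energy above the separated molecules at B3LYP-D3(BJ)/def2-SVP in the gas phase for the methoxymethyl member, 20.9 kcal/mol, is lower than that for the methyl member, 24.2 kcal/mol.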